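On the left of the reaction `COC(OC)/[N:9]=[CH:8]/[CH:1]=[CH:4]\[O:5][SiH:6](C)C>>COC(OC)[N:9](/[CH:8]=[CH:1]\[CH:4]=[O:5])[SiH:6](C)C`, a dimethylsilyl group sits on O5 and a dimethoxymethyl group sits on N9. The step drawn here, read from left to right, is a 1,5-shift of a silyl group from oxygen to nitrogen. Read along the reactant, the chain runs from N9 through C8, C1 and C4 to O5, so three carbons, each bearing one hydrogen, separate the nitrogen from the oxygen. The nitrogen end of the chain is an imine, with a double bond between N9 and C8. The oxygen end is a silyl enol ether, with a double bond between C1 and C4 and a single bond from C4 to O5. The single bond C8-C1 links these two double bonds. The dimethoxymethyl group is one carbon carrying a hydrogen and two methoxy groups, and that carbon is attached to N9. Si6 carries one hydrogen and two methyl groups besides its bond to O5. As drawn, C8 and O5 stand cis on the C1-C4 double bond, and C1 and the dimethoxymethyl carbon stand trans on the N9-C8 double bond. Neither side carries a formal charge. In the step, N9-Si6 forms and O5-Si6 breaks. Along the chain, C8-C1 rises to a double bond and C4-O5 rises to a double bond, while N9-C8 drops to a single bond and C1-C4 drops to a single bond. The hydrogen and the two methyl groups stay on Si6, and the dimethoxymethyl group stays on N9. The drawn structures show the two ends of the step and leave open how far each of these bonds has changed at the saddle point. New in the product are three single bonds at N9, to the dimethoxymethyl group, to Si6 and to C8; a double bond between C8 and C1, with N9 and C4 cis across it; and an aldehyde at the end of the chain, where C4 bears its hydrogen and a double bond to O5. Both barriers count from the reactant at its lowest located minimum, at B3LYP-D3(BJ)/def2-SVP, with geometries and harmonic frequencies of that level, as an ideal gas at 298.15 K and 1 atm; in this class one molecule passes through the saddle point. The Gibbs free energy of activation is the electronic barrier plus the changes in zero-point energy and thermal enthalpy, plus the entropy term, which is minus the temperature times the change in entropy. The barrier goes from 4.6 kcal/mol in electronic energy to 6.8 kcal/mol in free energy: by +2.2 kcal/mol. The entropy term alone comes to +2.5 kcal/mol: a single molecule keeps its translation and nearly all its rotation on the way to the saddle point. Over 46 counted reactions of the class: a median of +2.3 kcal/mol, +1.7 kcal/mol to +3.6 kcal/mol for four in five; here it lies inside that range. Among these reactions a correction of +2.3 kcal/mol brought the electronic barrier to the one in free energy, within a margin of 1.3 kcal/mol, in at least four cases in five. 4.6 kcal/mol plus 2.3 kcal/mol makes 6.9 kcal/mol; computed: 6.8 kcal/mol; the gap, 0.1 kcal/mol, lies inside the margin.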